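Two bonds have to be made in `c1ccc([C:3]#[N+:7][S-:4])cc1.Br[C:1]#[CH:5]>>Br[c:1]1[s:4][n:7][c:3](-c2ccccc2)[cH:5]1`: C3-C5 and S4-C1. Nothing has to be broken outright: the atoms of C3-N7 and of C5-C1, both drawn triple on the left, stay bonded as members of the new ring. In the first reactant, C3 carries the phenyl ring and is joined to N7, and N7 is joined to S4; N7 bears the formal positive charge and S4 the formal negative one. In the second reactant, C1 carries the bromine and C5 the hydrogen. The product is a five-membered ring of C1, S4, N7, C3 and C5, with bromine on C1 and the phenyl ring on C3. As drawn, from left to right, this step is a 1,3-dipolar cycloaddition of a nitrile sulfide to an alkyne.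

The saddle point and the minima on both sides were optimised at B3LYP-D3(BJ)/def2-SVP in the gas phase; every other level here is a single point on those geometries. How high is the barrier at each level, and how far does it differ from the barrier at the geometry's own level? What does the reaction energy come to at each? Energies are given in electronic energy at B3LYP-D3(BJ)/def2-SVP in the gas phase and a barrier is counted from the separated molecules, unless something else is named.

The first single point keeps the basis set of the geometry's own level: with B3LYP-D3(BJ)/def2-SVP as the reference, B3LYP/def2-SVP//B3LYP-D3(BJ)/def2-SVP gives a barrier, counted from the separated molecules, that is 6.9 kcal/mol higher, in electronic energy in the gas phase. Then both the functional and the basis set change: with B3LYP-D3(BJ)/def2-SVP as the reference, M06-2X/6-31G(d)//B3LYP-D3(BJ)/def2-SVP gives a barrier, counted from the separated molecules, that is 4.2 kcal/mol higher, in electronic energy in the gas phase. The next single point keeps that functional on another basis set: with B3LYP-D3(BJ)/def2-SVP as the reference, M06-2X/def2-TZVP//B3LYP-D3(BJ)/def2-SVP gives a barrier, counted from the separated molecules, that is 5.6 kcal/mol higher, in electronic energy in the gas phase. A further single point uses another functional on that same basis set: with B3LYP-D3(BJ)/def2-SVP as the reference, ωB97X-D/def2-TZVP//B3LYP-D3(BJ)/def2-SVP gives a barrier, counted from the separated molecules, that is 6.0 kcal/mol higher, in electronic energy in the gas phase.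

With the shifts in hand, the barriers themselves come next, in the same order of levels, beginning at the geometry's own level. With the saddle point and the minima on both sides kept as optimised at B3LYP-D3(BJ)/def2-SVP, the barrier in electronic energy above the separated molecules in the gas phase comes to 8.1 kcal/mol at B3LYP-D3(BJ)/def2-SVP, 15.0 kcal/mol at B3LYP/def2-SVP, 12.3 kcal/mol at M06-2X/6-31G(d), 13.7 kcal/mol at M06-2X/def2-TZVP and 14.1 kcal/mol at ωB97X-D/def2-TZVP.

Now the two ends of the path, taken in the same order. The geometry's own level assigns the step a -84.0 kcal/mol reaction energy in electronic energy between the separate, relaxed molecules of the two sides at B3LYP-D3(BJ)/def2-SVP in the gas phase. The first single point assigns it a -76.5 kcal/mol reaction energy in electronic energy between the separate, relaxed molecules of the two sides at B3LYP/def2-SVP//B3LYP-D3(BJ)/def2-SVP in the gas phase. The second brings a -86.3 kcal/mol reaction energy in electronic energy between the separate, relaxed molecules of the two sides at M06-2X/6-31G(d)//B3LYP-D3(BJ)/def2-SVP in the gas phase. The third brings a -83.3 kcal/mol reaction energy in electronic energy between the separate, relaxed molecules of the two sides at M06-2X/def2-TZVP//B3LYP-D3(BJ)/def2-SVP in the gas phase. The fourth gives the step a -87.7 kcal/mol reaction energy in electronic energy between the separate, relaxed molecules of the two sides at ωB97X-D/def2-TZVP//B3LYP-D3(BJ)/def2-SVP in the gas phase.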